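Question: in the reaction `CC[C@@:4]1(c2ccccc2F)[CH2:3][C:2](=O)[O:9]1>>CC[C:4](c1ccccc1F)=[CH2:3].O=[C:2]=[O:9]`, which bonds change, and how high is the barrier of this step?

C4 carries an ethyl group and a phenyl ring with a fluorine atom on the carbon next to the point of attachment. C4 is also bonded to the ring oxygen O9 and to the methylene carbon C3, and with these four different neighbours it is a stereocentre as drawn. C3 links C4 to the carbonyl carbon C2, and C2 closes the ring through O9. Read as a whole, the reactant is a cyclic ester with a four-membered ring of three carbons and one oxygen. Every species is drawn neutral, with no formal charge on any atom.

The product side shows what has to change. Carbon dioxide holds C2, O9 and the carbonyl oxygen, and the alkene holds C3 and C4, so C3-C2 breaks and C4-O9 breaks. Two bonds break, and no bond forms between atoms that were unbonded in the reactant. C3-C4 rises to a double bond, and O9-C2 rises to a double bond. Every bond of the ring as drawn therefore changes.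

Atom by atom, C2 starts bonded to C3, O9 and the carbonyl oxygen, and ends bonded to its two oxygens alone. C4 goes from four neighbours to three, and the alkene has no stereocentre. No hydrogen moves: C3 is a methylene carbon in the reactant and a methylene end in the alkene. The ethyl group and the fluorinated phenyl ring stay on C4, and the fluorine stays on its ring.

All of this belongs to one step, with one saddle point between the reactant and the two products. What remains is the height of its barrier.

Each number in a solvent rests on single points at the gas-phase geometries, in electronic energy at B3LYP-D3(BJ)/def2-SVP, and is set against the gas phase; the barrier is counted from the minimum at the reactant end of the path; up to 0.5 kcal/mol counts as about the same.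

For the loss of carbon dioxide from this ring, the calculation gives a barrier of 34.1 kcal/mol in the gas phase.

With the conductor-like model, acetonitrile lowers the barrier by 5.2 kcal/mol; toluene lowers it by 2.7 kcal/mol.

With SMD, acetonitrile lowers the barrier by 4.3 kcal/mol; toluene lowers it by 2.0 kcal/mol.

The two continuum models part most for acetonitrile: SMD gives a barrier 0.9 kcal/mol higher than the conductor-like model.

Charges are IAO charges.

The labelled atoms are the methylene carbon C3, the ring carbon C4 with its ethyl and fluorinated phenyl groups, the carbonyl carbon C2 and the ring oxygen O9; at them C3-C2 and C4-O9 break, while C3-C4 and O9-C2 each rise to a double bond.

The labelled atoms bear 0.26 e more charge, whatever its sign, at the transition state than at the reactant end of the path.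

Of every 100 steps computed alike whose labelled atoms bear over 0.10 e more charge, signs aside, at the transition state, acetonitrile in the conductor-like model lowers the barrier in 64, leaves it about the same in 20 and raises it in 16: this step is one of the 64 with the lower barrier; in SMD acetonitrile lowers this step's barrier.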